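Take the reaction as drawn, `C[Si](C)(C)O[C@@H:6]([CH:8]=[CH2:7])[O:9][C:4](C(F)(F)F)=[NH:3]>>C[Si](C)(C)O/[CH:6]=[CH:8]\[CH2:7][NH:3][C:4](C(F)(F)F)=[O:9]`, and ask which groups sit on the reacting atoms. C6 bears a trimethylsiloxy group as well as O9, and it stands next to the alkene carbon C8. C4 bears a trifluoromethyl group and is double-bonded to N3, which carries one hydrogen. C7 is a methylene end.

As drawn, from left to right, this step is a [3,3]-sigmatropic rearrangement of an allylic imidate to an amide (the Overman type).

The drawing settles the bonds: N3-C7 forms and O9-C6 breaks. C4-O9 rises to a double bond and N3-C4 drops to a single bond. C6-C8 rises to a double bond and C8-C7 drops to a single bond. The calculation has the reacting atoms at the saddle point in a ring of six atoms, in a chair.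

Does the drawing settle the energy as well? The forecaster reasoned that positive character would build at C6 as the O9-C6 bond stretched. It argued that the lone pairs of the siloxy oxygen would delocalize into that centre. The forecaster thought that the trifluoromethyl-bearing carbon would pull electron density from O9 and make it a better leaving group. The forecaster concluded that both effects would make the barrier lower than for a plain allyl system.

For the overall energy, the forecaster reasoned that the amide carbonyl with its nitrogen conjugation would be much more stable than the imidate arrangement, and that the product would gain a conjugated silyl enol ether. Against that, the forecaster thought the reactant would give up the stabilisation of two oxygens on one carbon. The step was expected to run downhill on balance.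

What has to be fixed before any number means anything? The convention comes first: unless something else is named, barriers are counted from the reactant at its lowest located minimum and given in electronic energy, in the gas phase, at ωB97M-V/def2-TZVP//B3LYP-D3(BJ)/def2-SVP.

How high is the climb? The calculation arrives at a 30.6 kcal/mol barrier above the reactant at its lowest located minimum, in electronic energy at ωB97M-V/def2-TZVP//B3LYP-D3(BJ)/def2-SVP in the gas phase. The blind forecast of 22.0 kcal/mol for the barrier in electronic energy above the reactant at its lowest located minimum at ωB97M-V/def2-TZVP//B3LYP-D3(BJ)/def2-SVP in the gas phase was 8.6 kcal/mol too low.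

How much of that number rests on the choice of level? The barrier in electronic energy above the reactant at its lowest located minimum in the gas phase, always with the saddle point and the minima on both sides as optimised at B3LYP-D3(BJ)/def2-SVP, comes to 23.8 kcal/mol at B3LYP-D3(BJ)/def2-SVP, 28.3 kcal/mol at PBE0-D3(BJ)/def2-SVP, 28.5 kcal/mol at ωB97X-D/6-311+G(d,p) and 30.6 kcal/mol at ωB97M-V/def2-TZVP. And what does each replacement do against the level that made the geometries? Set against B3LYP-D3(BJ)/def2-SVP, PBE0-D3(BJ)/def2-SVP//B3LYP-D3(BJ)/def2-SVP raises the barrier, counted from the reactant at its lowest located minimum, by 4.5 kcal/mol; both barriers are in electronic energy in the gas phase. In the same comparison, set against B3LYP-D3(BJ)/def2-SVP, ωB97X-D/6-311+G(d,p)//B3LYP-D3(BJ)/def2-SVP raises the barrier, counted from the reactant at its lowest located minimum, by 4.7 kcal/mol; both barriers are in electronic energy in the gas phase.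

Where does the step lead? The path delivers a reaction energy of -17.8 kcal/mol between the minima at the two ends of the path, in electronic energy at ωB97M-V/def2-TZVP//B3LYP-D3(BJ)/def2-SVP in the gas phase. A second level returns a reaction energy of -22.3 kcal/mol between the minima at the two ends of the path, in electronic energy at B3LYP-D3(BJ)/def2-SVP in the gas phase. The calculation also records a reaction energy of -15.4 kcal/mol between the reactant and the product, each at its lowest located minimum, in electronic energy at ωB97M-V/def2-TZVP//B3LYP-D3(BJ)/def2-SVP in the gas phase. The blind forecast of -18.0 kcal/mol for the reaction energy in electronic energy between the reactant and the product, each at its lowest located minimum at ωB97M-V/def2-TZVP//B3LYP-D3(BJ)/def2-SVP in the gas phase was 2.6 kcal/mol too low.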